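In `CC(C)/[C:7](C)=[N:2]/[CH2:4][O:1]C>>CC(C)[C:7](C)([N:2]=[CH2:4])[O:1]C` the carbon C7 of the imine carries a methyl group and an isopropyl group and is joined to N2 by a double bond. N2 carries one further group, the methylene carbon C4. C4 holds two hydrogens and O1, the oxygen of a methoxy group. Read along the chain, the reacting atoms run C7, N2, C4, O1, with the methyl group of the methoxy unit at the far end on O1. Neither side bears a formal charge, and the two structures are isomers, so the whole change is one step from one molecule to one other molecule. By its class are meant the steps of two public data sets, computed anew, that share its pattern of bonds formed, broken and changed in order between the same elements.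

The methoxy group changes carbon. The C4-O1 bond breaks, and the C7-O1 bond forms. O1 keeps its methyl group throughout. No carbon-carbon bond is made or broken, and no bond to hydrogen is made or broken: the methyl and isopropyl groups stay on C7, and the two hydrogens stay on C4. The nitrogen stays bonded to both of its carbons, and the double bond changes partner: C7-N2 drops to a single bond, and C4-N2 rises to a double bond. At the saddle point of the calculation, C7, N2, C4 and O1 form a ring of four atoms. New in the product are the C7-O1 bond and the double bond between N2 and C4. C7 now bears four different groups: methyl, isopropyl, methoxy and the nitrogen, and C4 is a methylene end.

Geometries from B3LYP-D3(BJ)/def2-SVP; on them electronic energies in the gas phase, barriers from the minimum at the reactant end of the path. Between B3LYP/def2-SVP and B3LYP-D3(BJ)/def2-SVP this step's barrier moves by -2.2 kcal/mol: from 62.6 kcal/mol to 60.4 kcal/mol. Among the 72 steps of its class computed alike the median move is -0.7 kcal/mol; between -1.3 kcal/mol and -0.2 kcal/mol lie eight of ten: this step lies under the lower end of that span. The barrier at B3LYP/def2-SVP with the class's median added came within 0.6 kcal/mol of the barrier at B3LYP-D3(BJ)/def2-SVP in eight of ten or more of these steps: allow for as much on a next step of the class. For this step the sum did not come within the allowance: 61.9 kcal/mol, 1.5 kcal/mol from its barrier at B3LYP-D3(BJ)/def2-SVP; without the median added the miss is 2.2 kcal/mol; this step is itself among the 72 steps counted.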